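In the nitrone `C/[CH:1]=[N+:5](/C)[O-:9]`, C1 carries a methyl group and a hydrogen, N5 carries a methyl group and the formal positive charge, and O9 carries the formal negative charge. In the alkyne `CO[C:4]#[CH:6]`, C4 bears a methoxy group and C6 bears a hydrogen. The step as drawn is `C/[CH:1]=[N+:5](/C)[O-:9].CO[C:4]#[CH:6]>>CO[C:4]1=[CH:6][C@H:1](C)[N:5](C)[O:9]1`. The step drawn here, read from left to right, is a 1,3-dipolar cycloaddition of a nitrone to an alkyne.

Two bonds form, C1-C6 and O9-C4, and they close a five-membered ring in `CO[C:4]1=[CH:6][C@H:1](C)[N:5](C)[O:9]1`. C1-N5 drops to a single bond, and C6-C4, a triple bond in the alkyne, is a double bond in the ring. The saddle point and the minima on both sides were optimised at B3LYP-D3(BJ)/def2-SVP, and at the saddle point the reacting atoms form a ring of five atoms. How high is the barrier at that level? What does each other level give on the same structures, and how far does each value lie from the one at the geometry's own level?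

The setting, unless another is named: electronic energy, B3LYP-D3(BJ)/def2-SVP, the gas phase, with a barrier measured from the separated molecules. The optimised structures give a barrier of 7.1 kcal/mol in electronic energy above the separated molecules at B3LYP-D3(BJ)/def2-SVP in the gas phase. Single points on these structures come next. With the basis set of the optimisation kept, the calculation gives a barrier of 6.2 kcal/mol in electronic energy above the separated molecules at PBE0-D3(BJ)/def2-SVP//B3LYP-D3(BJ)/def2-SVP in the gas phase. A second basis set appears with a barrier of 13.7 kcal/mol in electronic energy above the separated molecules at M06-2X/def2-TZVP//B3LYP-D3(BJ)/def2-SVP in the gas phase. The same basis set, paired with another functional, yields a barrier of 12.7 kcal/mol in electronic energy above the separated molecules at ωB97M-V/def2-TZVP//B3LYP-D3(BJ)/def2-SVP in the gas phase. A third basis set closes the series with a barrier of 13.7 kcal/mol in electronic energy above the separated molecules at ωB97X-D/6-311+G(d,p)//B3LYP-D3(BJ)/def2-SVP in the gas phase.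

Now the two ends of the step, taken as separate molecules. The level of the optimisation gives a reaction energy that comes to -58.4 kcal/mol in electronic energy between the separate, relaxed molecules of the two sides at B3LYP-D3(BJ)/def2-SVP in the gas phase. The single points, in the same sequence, begin with a reaction energy that comes to -65.8 kcal/mol in electronic energy between the separate, relaxed molecules of the two sides at PBE0-D3(BJ)/def2-SVP//B3LYP-D3(BJ)/def2-SVP in the gas phase. Next stands a reaction energy that comes to -57.2 kcal/mol in electronic energy between the separate, relaxed molecules of the two sides at M06-2X/def2-TZVP//B3LYP-D3(BJ)/def2-SVP in the gas phase. After it comes a reaction energy that comes to -60.3 kcal/mol in electronic energy between the separate, relaxed molecules of the two sides at ωB97M-V/def2-TZVP//B3LYP-D3(BJ)/def2-SVP in the gas phase. The series ends with a reaction energy that comes to -57.2 kcal/mol in electronic energy between the separate, relaxed molecules of the two sides at ωB97X-D/6-311+G(d,p)//B3LYP-D3(BJ)/def2-SVP in the gas phase.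

The barriers can now be set against the geometry's own level, one level at a time. For the basis set of the optimisation, with B3LYP-D3(BJ)/def2-SVP as the reference, PBE0-D3(BJ)/def2-SVP//B3LYP-D3(BJ)/def2-SVP moves the barrier, counted from the separated molecules, by no more than 0.9 kcal/mol, in electronic energy in the gas phase: the two values count as about the same. Turning to the second basis set, with B3LYP-D3(BJ)/def2-SVP as the reference, M06-2X/def2-TZVP//B3LYP-D3(BJ)/def2-SVP gives a barrier, counted from the separated molecules, that is 6.6 kcal/mol higher, in electronic energy in the gas phase. On the same basis set, with B3LYP-D3(BJ)/def2-SVP as the reference, ωB97M-V/def2-TZVP//B3LYP-D3(BJ)/def2-SVP gives a barrier, counted from the separated molecules, that is 5.6 kcal/mol higher, in electronic energy in the gas phase. For the third basis set, with B3LYP-D3(BJ)/def2-SVP as the reference, ωB97X-D/6-311+G(d,p)//B3LYP-D3(BJ)/def2-SVP gives a barrier, counted from the separated molecules, that is 6.6 kcal/mol higher, in electronic energy in the gas phase.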